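I look at the drawing first: `C/[N:9]=[C:4](\C(F)(F)F)[O:3][c:8]1cccc(Br)c1>>C[N:9]([C:4](C(F)(F)F)=[O:3])[c:8]1cccc(Br)c1`. C4 carries the trifluoromethyl group. N9 carries a methyl group and is double-bonded to C4. O3 links C4 to C8. C8 is a carbon of a benzene ring, and a bromine stands meta to it. So N9 and O3 both hang on C4. I commit to the bond changes. C8-N9 forms and C8-O3 breaks. O3-C4 rises to a double bond. C4-N9 drops to a single bond. As drawn, from left to right, this step is a Chapman rearrangement.

Now the barrier. Here is what one would expect from the structures alone. The forecaster pictured C4, N9, C8 and O3 all bound at once. It thought C8 would turn tetrahedral for a moment. The forecaster reasoned that this geometry alone would push the barrier up. The forecaster expected only mild inductive help from the bromine. It reasoned that a meta bromine could give no conjugative help. The forecaster reasoned that the trifluoromethyl group would make N9 a weaker nucleophile.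

Next, the energy of the whole step. The forecaster argued that a carbonyl group would beat an imino group in stability. It expected the amide to gain further from its nitrogen lone pair sharing with the carbonyl. It reasoned that the trifluoromethyl group would only slightly dampen that gain. The forecaster concluded that the step would run clearly downhill.

I need numbers now. Here the level is ωB97M-V/def2-TZVP//B3LYP-D3(BJ)/def2-SVP in the gas phase, energies are told in electronic energy and a barrier is measured from the reactant at its lowest located minimum, save where something else is named. The calculation gives a 43.0 kcal/mol barrier at ωB97M-V/def2-TZVP//B3LYP-D3(BJ)/def2-SVP in the gas phase, in electronic energy, above the reactant at its lowest located minimum. On the height of this climb, the blind forecast of 42.0 kcal/mol for the barrier in electronic energy above the reactant at its lowest located minimum at ωB97M-V/def2-TZVP//B3LYP-D3(BJ)/def2-SVP in the gas phase came out 1.0 kcal/mol too low, which counts as a hit.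

I step away from the bare electronic energy. The first stop is a 41.1 kcal/mol barrier at ωB97M-V/def2-TZVP//B3LYP-D3(BJ)/def2-SVP in the gas phase, in electronic energy with zero-point energy, above the reactant at its lowest located minimum. The second stop is a 41.1 kcal/mol barrier at ωB97M-V/def2-TZVP//B3LYP-D3(BJ)/def2-SVP in the gas phase, in enthalpy, above the reactant at its lowest located minimum. The third is a 41.1 kcal/mol barrier at ωB97M-V/def2-TZVP//B3LYP-D3(BJ)/def2-SVP in the gas phase, in free energy (harmonic, 1 atm), above the reactant at its lowest located minimum. I change the treatment of the low modes and find a 41.1 kcal/mol barrier at ωB97M-V/def2-TZVP//B3LYP-D3(BJ)/def2-SVP in the gas phase, in free energy (low modes after Grimme, 1 atm), above the reactant at its lowest located minimum. The standard state of a dissolved species is the reference concentration at which its free energy is counted. I switch the standard state and find a 41.1 kcal/mol barrier at ωB97M-V/def2-TZVP//B3LYP-D3(BJ)/def2-SVP in the gas phase, in free energy (harmonic, 1 M), above the reactant at its lowest located minimum. I switch both and find a 41.1 kcal/mol barrier at ωB97M-V/def2-TZVP//B3LYP-D3(BJ)/def2-SVP in the gas phase, in free energy (low modes after Grimme, 1 M), above the reactant at its lowest located minimum.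

Now I keep the geometries and change the method. Level after level on the same structures (the saddle point and the minima on both sides, from B3LYP-D3(BJ)/def2-SVP), the barrier in electronic energy above the reactant at its lowest located minimum in the gas phase reads 43.4 kcal/mol at B3LYP-D3(BJ)/def2-SVP, 41.4 kcal/mol at B3LYP-D3(BJ)/def2-TZVP, 48.1 kcal/mol at M06-2X/6-31G(d), 46.8 kcal/mol at M06-2X/def2-TZVP and 43.0 kcal/mol at ωB97M-V/def2-TZVP. I compare each with the geometry's own level. To begin, set against B3LYP-D3(BJ)/def2-SVP, B3LYP-D3(BJ)/def2-TZVP//B3LYP-D3(BJ)/def2-SVP lowers the barrier, counted from the reactant at its lowest located minimum, by 2.0 kcal/mol; both barriers are in electronic energy in the gas phase. In the next comparison, set against B3LYP-D3(BJ)/def2-SVP, M06-2X/6-31G(d)//B3LYP-D3(BJ)/def2-SVP raises the barrier, counted from the reactant at its lowest located minimum, by 4.7 kcal/mol; both barriers are in electronic energy in the gas phase. Finally, set against B3LYP-D3(BJ)/def2-SVP, M06-2X/def2-TZVP//B3LYP-D3(BJ)/def2-SVP raises the barrier, counted from the reactant at its lowest located minimum, by 3.4 kcal/mol; both barriers are in electronic energy in the gas phase.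

I turn to where the step leads. The path has a reaction energy of -17.9 kcal/mol at ωB97M-V/def2-TZVP//B3LYP-D3(BJ)/def2-SVP in the gas phase, in electronic energy, between the minima at the two ends of the path. The same step has a reaction energy of -18.8 kcal/mol at B3LYP-D3(BJ)/def2-SVP in the gas phase, in electronic energy, between the minima at the two ends of the path. The step also carries a reaction energy of -21.0 kcal/mol at ωB97M-V/def2-TZVP//B3LYP-D3(BJ)/def2-SVP in the gas phase, in electronic energy, between the reactant and the product, each at its lowest located minimum. The blind forecast of -18.0 kcal/mol for the reaction energy in electronic energy between the reactant and the product, each at its lowest located minimum at ωB97M-V/def2-TZVP//B3LYP-D3(BJ)/def2-SVP in the gas phase came out 3.0 kcal/mol too high.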